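The forecaster thought at once of a ring falling apart in one motion. The starting material `CC1=NC(=O)NCN1C` is a six-membered ring, and the products are the small imine `C=N` and the open chain `C/N=C(/C)N=C=O`. With the labels on, the step reads `C[C:6]1=[N:9][C:2](=O)[NH:8][CH2:4][N:3]1C>>[NH:8]=[CH2:4].C/[C:6]([N:9]=[C:2]=O)=[N:3]/C`. Two ring bonds are cut. N8-C2 breaks, which frees the carbonyl carbon from the ring nitrogen that bears a hydrogen. C4-N3 breaks, which frees the methylene carbon from the nitrogen that bears a methyl group. In the drawn structures C4-N8 rises to a double bond, and so the imine leaves. N3-C6 rises to a double bond as well, C6-N9 drops to a single bond, and C2-N9 rises to a double bond, which leaves an isocyanate group at the end of the chain. All six reacting atoms belong to the ring itself.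

The forecaster reasoned that the electrons would move round this ring in one sweep. It reasoned that the lone pair on N8 would push toward C4 while N3 departs. The forecaster judged that the two breaking bonds should differ in kind. To the forecaster C4-N3 was the weak link, a bond between a methylene carbon and an amine nitrogen that the neighbouring lone pair should loosen easily. It therefore expected this bond to be stretched a long way at the saddle point. The forecaster reasoned that N8-C2 would be sturdier, being amide-like, and that it should be stretched yet still partly intact. On the position of the saddle point, the forecaster argued that splitting a stable ring into two pieces should cost energy and would push the transition state toward the products. It also thought that the gain of the isocyanate group would hold it back, so the guess was central. For the barrier, the forecaster expected a value that heating could still overcome, and it thought that the methyl groups and the amidine unit would help only slightly.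

Now to the calculation, starting with the geometry. At the start the ring shows N8-C2 at 1.39 Å at the reactant end of the path and C4-N3 at 1.45 Å. The saddle point that the calculation finds has lengths of 1.58 Å for N8-C2 and 2.26 Å for C4-N3 at the transition state, and it carries a single imaginary frequency of 288i cm-1. What moves in that vibration can be split between the two bonds: C4-N3 makes up 93% of the stretching of the two breaking bonds in the imaginary mode.

How far has each bond gone? A convention is needed here: bond orders are Wiberg bond orders in the IAO basis and charges are IAO charges, at B3LYP-D3(BJ)/def2-SVP. By that measure, C4-N3 stands at 68% of its change in bond order at the transition state, while N8-C2 stands at 34% of its change in bond order. The calculation also finds that on average the two breaking bonds stand at 51% of their change in bond order. The nitrogen that is being released changes its charge along the way: the calculation gives a charge of -0.17 e on N3 at the reactant end of the path and a charge of -0.36 e on N3 at the transition state. As for the course of the whole event, the path has a single stage, and along the path N8-C2 lags behind C4-N3.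

Next comes the cost. For the energies, barriers are counted from the minimum at the reactant end of the path; unless something else is named they are given in electronic energy, in the gas phase, at ωB97M-V/def2-TZVP//B3LYP-D3(BJ)/def2-SVP. The calculation gives a barrier of 59.4 kcal/mol in electronic energy above the minimum at the reactant end of the path at ωB97M-V/def2-TZVP//B3LYP-D3(BJ)/def2-SVP in the gas phase. The separated pair of products is reached with a reaction energy of 30.8 kcal/mol in electronic energy between the minima at the two ends of the path at ωB97M-V/def2-TZVP//B3LYP-D3(BJ)/def2-SVP in the gas phase. A check with other functionals is at hand too: on this one geometry the barrier in electronic energy above the minimum at the reactant end of the path in the gas phase comes to 57.0 kcal/mol at B3LYP-D3(BJ)/def2-SVP, 60.0 kcal/mol at M06-2X/def2-TZVP and 59.4 kcal/mol at ωB97M-V/def2-TZVP.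

That leaves the guesses, one at a time. On the aminal-type bond, the blind forecast of 2.15 Å for C4-N3 at the transition state came out 0.11 Å too short, which counts as a hit. On the amide-like bond, the forecast of 1.85 Å for N8-C2 came out 0.27 Å too long. On where the saddle point lies along the way, the blind forecast that the transition state would be central holds: the transition state is central. On the height of the climb, the blind forecast of 36.0 kcal/mol for the barrier in electronic energy above the minimum at the reactant end of the path at ωB97M-V/def2-TZVP//B3LYP-D3(BJ)/def2-SVP in the gas phase came out 23.4 kcal/mol too low.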